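In `Fc1cccc([C:5]#[N+:1][O-:6])c1`, a phenyl ring with fluorine meta to C5 sits on C5, and C5 is triply bonded to N1; N1 carries a formal positive charge and is bonded to O6, which carries a formal negative charge. In `CS[CH:4]=[CH2:9]`, methyl vinyl sulfide, a methylthio group and one hydrogen sit on C4, which is doubly bonded to C9, a methylene end. The product side is `CS[C@H:4]1[C:5](c2cccc(F)c2)=[N:1][O:6][CH2:9]1`, one neutral molecule with a five-membered ring. As drawn, from left to right, this step is a 1,3-dipolar cycloaddition of a nitrile oxide to an alkene. Two bonds form: C5-C4 forms between the aryl-bearing carbon and the sulfur-bearing carbon, and O6-C9 forms between the oxygen and the methylene end. No bond is gone from the drawing. C4-C9 drops to a single bond, and C5-N1, triple on the reactant side, is drawn double in the product. The formal charges on N1 and O6 are absent from the product. In the ring, C5 bears the fluorinated aryl group, C4 bears the methylthio group and one hydrogen and is a stereocentre, and C9 is a methylene group bonded to O6.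

Both levels are run on one set of geometries, from B3LYP-D3(BJ)/def2-SVP; each reaction energy is taken between the separate, relaxed molecules of the two sides; all energies are electronic energies in the gas phase. This step's reaction energy is -44.6 kcal/mol at M06-2X/def2-TZVP and -48.6 kcal/mol at ωB97M-V/def2-TZVP: the reaction energy shifts by -4.0 kcal/mol. Over 1,539 counted steps of this class, the same change of level shifts the reaction energy by -4.3 kcal/mol in the median, by -5.1 kcal/mol to -3.3 kcal/mol in eight of ten; this step is among those counted and lies inside that span. For a further step in this class, take 4.3 kcal/mol off the value at M06-2X/def2-TZVP, and the result estimates its reaction energy at ωB97M-V/def2-TZVP, give or take 1.0 kcal/mol, that span's farthest reach from its median; that margin is on the change of level alone. For this step the rule yields -44.6 kcal/mol less 4.3 kcal/mol, that is -48.9 kcal/mol; the value computed at ωB97M-V/def2-TZVP is -48.6 kcal/mol; the difference, 0.3 kcal/mol, is inside the margin.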